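Two molecules meet here, and the structures alone leave open how they join. The azide `FC(F)(F)c1ccc([N:4]=[N+:9]=[N-:8])cc1` carries its aryl ring, with the trifluoromethyl group, on N4; N9 is the central nitrogen and N8 the terminal one. The alkene `COC[CH:1]=[CH2:6]` has the methoxymethyl group on C1, while C6 is a plain methylene end. Either way a ring of five atoms closes from N4, N9, N8 and the two alkene carbons, and two new bonds form. The fork lies in which carbon goes to which nitrogen.

On the substituted carbon at terminal nitrogen path, N4-C6 forms and N8-C1 forms, giving `COC[C@H:1]1[CH2:6][N:4](c2ccc(C(F)(F)F)cc2)[N:9]=[N:8]1`. On the substituted carbon at substituted nitrogen path, N4-C1 forms and N8-C6 forms, giving `COC[C@@H:1]1[CH2:6][N:8]=[N:9][N:4]1c1ccc(C(F)(F)F)cc1`. In both products the carbon-carbon double bond of the alkene and the N4-N9 double bond of the azide are drawn as single bonds, and a nitrogen-nitrogen double bond remains between N9 and N8.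

What has to be known? How long is each new bond at the saddle point? How far has each come? How high is each barrier, and how large is the gap between them? Do the two products differ in energy?

Take the substituted carbon at terminal nitrogen path and ask about distances. In the optimised saddle point, N4-C6 at the transition state of the substituted carbon at terminal nitrogen path, 2.17 Å, and N8-C1, 2.14 Å, are about the same. A length is only a distance, and a statement on progress needs a definition: the bond orders are of Wiberg's kind, in the IAO basis, at B3LYP-D3(BJ)/def2-SVP. By that count, N4-C6 has covered 32% of the way to its product bond order at the transition state of the substituted carbon at terminal nitrogen path, and N8-C1 has covered 36% of the way to its product bond order.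

Now the same questions for the substituted carbon at substituted nitrogen path. Here N8-C6 at the transition state of the substituted carbon at substituted nitrogen path, 2.07 Å, is shorter than N4-C1, 2.21 Å. As for progress, N4-C1 has covered 31% of the way to its product bond order at the transition state of the substituted carbon at substituted nitrogen path, and N8-C6 has covered 40% of the way to its product bond order. Where along the way do these saddle points stand? According to the calculation, the transition state is early in both paths.

Geometry says nothing yet about height, and an energy needs its convention stated: unless something else is named, an energy here is an electronic energy at ωB97M-V/def2-TZVP on geometries from B3LYP-D3(BJ)/def2-SVP in the gas phase, and a barrier is counted from the separated molecules. With the common zero fixed, the computed result is that going from the substituted carbon at substituted nitrogen path to the substituted carbon at terminal nitrogen path raises the barrier in electronic energy above the separated molecules at ωB97M-V/def2-TZVP//B3LYP-D3(BJ)/def2-SVP in the gas phase by 1.4 kcal/mol, from 16.4 kcal/mol to 17.8 kcal/mol. On the verdict, the substituted carbon at substituted nitrogen path is favoured over the substituted carbon at terminal nitrogen path, of the paths computed.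

A sceptic then asks whether the products tell the two paths apart. For the two ring compounds, the reaction energy in electronic energy between the separate, relaxed molecules of the two sides at ωB97M-V/def2-TZVP//B3LYP-D3(BJ)/def2-SVP in the gas phase on the substituted carbon at substituted nitrogen path, -33.0 kcal/mol, and that on the substituted carbon at terminal nitrogen path, -33.2 kcal/mol, are about the same.

One question remains: what does the gap look like when the energies are taken from the method that supplied the geometries? There, the barrier in electronic energy above the separated molecules at B3LYP-D3(BJ)/def2-SVP in the gas phase on the substituted carbon at substituted nitrogen path, 10.0 kcal/mol, is lower than that on the substituted carbon at terminal nitrogen path, 11.7 kcal/mol.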